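The groups beside the moving bond answer your question of how these two amides turn and what the turn costs. In `C1CN(CCC1c1c(cccn1)OC)[C@H]1C[CH2:3][N:5]([C:1](=[O:2])CCC)[CH2:4]CC1`, case A, C1 carries O2 and a propyl chain, and N5 sits in a ring between the methylene groups C3 and C4. In `c1(C(N)=O)ccc(-n2c3[CH2:8][N:9]([CH2:10]C(c3c(C)n2)=O)[C:6](=[O:7])[CH3:11])cc1NCCCOC`, case B, C6 carries O7 and the methyl group C11, and N9 sits in a ring between the methylene groups C8 and C10. What is alike: each carbonyl carbon holds an oxygen and a carbon chain, and each nitrogen holds that carbonyl carbon plus two ring methylene groups. What differs: the ring around N5 is saturated and seven-membered, while the ring around N9 is six-membered, with a ketone carbon beyond C10 and a fused pyrazole beyond C8. In each the step is a turn about the bond from carbon to nitrogen of a tertiary amide. The far substituents, a piperidine bearing a methoxypyridine in case A and a substituted benzamide on the pyrazole in case B, simply ride along. Geometries and energies were produced by OrbMol v2, which is a neural network potential. Case A comes first. At the start C4 of case A stands on the side of O2, and at the end C3 does. C1-N5 of case A is 1.36 Å at the start, 1.44 Å in the transition structure and 1.36 Å at the end. Now put energies on that path. Barriers count from the first minimum, in gas-phase electronic energy. The full turn costs a barrier of 20.6 kcal/mol for case A. One starting conformer of each molecule was followed. The second minimum of case A sits 2.0 kcal/mol above the first. Case B lets us read the path in finer detail. The side of O7 of case B is held by C8 at the start and by C10 at the end. The dihedral angle O7-C6-N9-C8 of case B goes from about 5° at the start to 63° in the transition structure and to about 180° at the end, and the dihedral angle O7-C6-N9-C10 of case B is about 180° at the start, -61° in the transition structure and about 0° at the end. Now look at the top of the climb. At the transition state both groups on N9 of case B lean toward O7, one on each face of the carbonyl plane. At the start the total of the bond angles around N9 of case B is 360°, at the transition state about 330°, at the end 360°. Next come the bonds of the carbonyl carbon, the moving one first. At the start C6-N9 of case B is 1.37 Å, at the saddle point 1.45 Å, at the end 1.37 Å. At the start C6-O7 of case B is 1.22 Å, at the saddle point 1.20 Å, at the end 1.22 Å. C6-C11 of case B reads 1.50 Å at the saddle, against 1.51 Å at the start and 1.51 Å at the end. The energy ledger of this turn has three entries. The climb costs a barrier of 15.2 kcal/mol for case B, set against a barrier of 13.9 kcal/mol for the way back of case B. Counted from the start, the final form of case B is 1.3 kcal/mol higher. Each molecule has one located saddle point here, and more may exist. Every energy above belongs to those two paths. OrbMol v2 mimics ωB97M-V with def2-TZVPD. Now set the two climbs side by side. The barrier of case A is 5.4 kcal/mol higher than that of case B. Recall the drawings: a propyl chain and a seven-membered ring in the first, a methyl group and a fused six-membered ring with a ketone in the second. These are different molecules, so a gap in barrier need not come from the axis alone.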